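The ring in `O=[C:2]1[CH:4]=[CH:6][C@@H:7]1F` contains four carbon atoms. C2 carries the carbonyl oxygen, C7 carries the fluorine and one hydrogen, and these two ring carbons are bonded directly to each other. The remaining ring atoms, C4 and C6, each hold one hydrogen and are joined by the ring's carbon-carbon double bond. The step as drawn is `O=[C:2]1[CH:4]=[CH:6][C@@H:7]1F>>O=[C:2]=[CH:4]/[CH:6]=[CH:7]/F`.

As drawn, from left to right, this step is an electrocyclic ring opening of a cyclobutenone to a vinylketene.

Comparing the two sides of the drawing gives the bond changes. C2-C7 breaks, and no bond forms between atoms that were previously unconnected. C2-C4 rises to a double bond, C6-C7 rises to a double bond, and C4-C6 drops to a single bond. The oxygen stays on C2 and the fluorine stays on C7, so the carbonyl carbon and the fluorine-bearing carbon become the two ends of an open chain of four carbons.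

To follow these changes along the path, by bond order is meant the Wiberg bond order in the IAO basis, by charge the IAO charge, at B3LYP-D3(BJ)/def2-SVP. Several questions are open. How long is C2-C7 at the transition state, and how far has it travelled toward its product bond order? Where do the three neighbouring bonds stand at that point? Do the charges on the two carbons of the breaking bond shift? Does an intermediate lie on the path?

The optimised structures have C2-C7 at 1.57 Å at the reactant end of the path and C2-C7 at 2.09 Å at the transition state. At the saddle point, the calculation finds a C2-C7 bond order of 0.42, and C2-C7 has covered 57% of the way to its product bond order. The same structure has a C2-C4 bond order of 1.33, a C6-C7 bond order of 1.32 and a C4-C6 bond order of 1.44. Taking the position along the path, the transition state is central.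

The carbonyl carbon shows 0.36 e on C2 at the reactant end of the path and 0.37 e on C2 at the transition state. For the fluorine-bearing carbon, the corresponding charges are 0.13 e on C7 at the reactant end of the path and 0.07 e on C7 at the transition state. As for intermediates, the path runs in one stage.

That leaves the energies of the step. Energies are given in free energy (harmonic, 1 atm) at ωB97M-V/def2-TZVP//B3LYP-D3(BJ)/def2-SVP in the gas phase and a barrier is counted from the minimum at the reactant end of the path, unless something else is named. How high is the climb to the transition state? The calculation gives a 23.7 kcal/mol barrier at ωB97M-V/def2-TZVP//B3LYP-D3(BJ)/def2-SVP in the gas phase, in free energy (harmonic, 1 atm), above the minimum at the reactant end of the path. And where does the step end? The path closes with a -4.4 kcal/mol reaction energy at ωB97M-V/def2-TZVP//B3LYP-D3(BJ)/def2-SVP in the gas phase, in free energy (harmonic, 1 atm), between the minima at the two ends of the path.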